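Which of the two molecules gives up electrons on the way to the saddle point of this step, and what does the climb cost? Start from the drawing: `Brc1ccc([C:1]#[CH:5])cc1.C[S:8][OH:6]>>C[S@@:8](/[CH:5]=[CH:1]/c1ccc(Br)cc1)=[O:6]`. As drawn, from left to right, this step is a syn addition of a sulfenic acid to an alkyne over five centres, giving the vinyl sulfoxide. Partner A is `[CH:5]#[C:1]c1ccc(Br)cc1`, which bears C1 and C5, and partner B is `C[S:8][OH:6]`, which bears O6, H6 and S8.

What must change can be read off the structures. Two bonds form, C1-H6 and C5-S8, and one breaks, O6-H6. C1-C5 is drawn triple on the left and double on the right, and O6-S8 goes from single to double. C1 carries the bromophenyl ring, C5 carries its own hydrogen, and S8 carries a methyl group and keeps O6 throughout. So H6 travels from O6 to C1, and S8 binds to C5, the other end of the triple bond. Does all this happen in one event or in two? How far has each bond come at the saddle point? Those questions come before any energy.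

The geometry is the place to begin. The optimised structure at the saddle point has lengths of 1.49 Å for C1-H6 and 2.33 Å for C5-S8 and 1.14 Å for O6-H6 at the transition state. For comparison, the breaking bond begins with O6-H6 measuring 0.97 Å at the reactant end of the path, and the new bonds end with C1-H6 measuring 1.10 Å at the product end of the path and C5-S8 measuring 1.81 Å.

Lengths are one measure; bond orders are another. The bond orders are of Wiberg's kind, in the IAO basis and the charges are IAO charges, at B3LYP-D3(BJ)/def2-SVP. On average the three forming and breaking bonds stand at 39% of their change in bond order at the transition state, and the saddle point is early. Taken bond by bond, C5-S8 stands at 47% of its change in bond order at the transition state, C1-H6 stands at 34% of its change in bond order and O6-H6 stands at 35% of its change in bond order. O6-H6 and C1-H6 are about equally far along at the transition state, and along the path O6-H6 and C1-H6 change together. One event or two? The path runs in one stage.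

Now the electrons. Two directions of flow are open, and the frontier orbitals are the first thing to check. The gap from the HOMO of partner A to the LUMO of partner B at B3LYP-D3(BJ)/def2-SVP, 6.5 eV, is larger than the gap from the HOMO of partner B to the LUMO of partner A at B3LYP-D3(BJ)/def2-SVP, 4.7 eV. Does the charge go that way? On the charges, partner B has given up 0.20 e of charge at the transition state, and partner A has taken up 0.20 e of charge at the transition state. At the atoms, the path takes us from S8 with a charge of 0.33 e at the reactant end of the path to S8 with a charge of 0.64 e at the transition state. The other atom to check is the carbon receiving the hydrogen, which goes from C1 with a charge of -0.02 e at the reactant end of the path to C1 with a charge of -0.18 e at the transition state.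

Now the climb itself. For the energies, here the level is ωB97M-V/def2-TZVP//B3LYP-D3(BJ)/def2-SVP in the gas phase, energies are told in electronic energy with zero-point energy and a barrier is measured from the complex of the two partners, save where something else is named. The calculation gives an 18.5 kcal/mol barrier in electronic energy with zero-point energy above the complex of the two partners at ωB97M-V/def2-TZVP//B3LYP-D3(BJ)/def2-SVP in the gas phase. What is spent on bending each partner into shape? The electronic distortion energy of partner B at B3LYP-D3(BJ)/def2-SVP in the gas phase, 16.3 kcal/mol, is smaller than that of partner A, 19.2 kcal/mol. Bent into shape, the two meet with an electronic interaction energy of -26.3 kcal/mol between the two distorted partners at the transition state at B3LYP-D3(BJ)/def2-SVP in the gas phase. Where does the step end? The path closes on a reaction energy that comes to -23.3 kcal/mol in electronic energy with zero-point energy between the minima at the two ends of the path at ωB97M-V/def2-TZVP//B3LYP-D3(BJ)/def2-SVP in the gas phase.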